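`NC(=O)[C@@H:1]1[CH:3]=[CH:8][CH2:6]1>>NC(=O)/[CH:1]=[CH:3]/[CH:8]=[CH2:6]`

`Fc1c(F)c(F)c([C@@H:1]2[CH:3]=[CH:8][CH2:6]2)c(F)c1F>>Fc1c(F)c(F)c(/[CH:1]=[CH:3]/[CH:8]=[CH2:6])c(F)c1F`

Read from left to right, both reactions drawn here are of one class: each is an electrocyclic ring opening of a cyclobutene.

One change separates the two drawings: the group on C1. The carbamoyl member has a carbamoyl group there, a carbonyl carbon bearing an oxygen and an amino nitrogen, attached to C1 through that carbon. The pentafluorophenyl member has a benzene ring there, attached to C1 through one ring carbon, with fluorine on each of the other five ring carbons. Everything else in the drawings is shared.

Note the skeleton. Each reactant is a cyclobutene, a four-membered carbon ring. Going round it: C1, C3, C8, C6. C3 and C8 are the alkene carbons, joined by the ring's double bond. C6 is a methylene carbon, and C1 is a stereocentre carrying one hydrogen and the group.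

Bond changes, for both reactions: C1-C6 breaks, and the ring opens there. C1-C3 rises to a double bond, C8-C6 rises to a double bond, and C3-C8 drops to a single bond. Inside the carbamoyl group and the pentafluorophenyl group, the drawings show no bond forming or breaking.

The group sits directly on a reacting atom. C1 is one end of the breaking bond. Each product is an open-chain conjugated diene, its carbons running C1, C3, C8, C6, with the group on the C1 end and a terminal methylene at C6. The C1-C3 double bond is drawn trans.

For either member a barrier is the height above the reactant at its lowest located minimum; no lower barrier is named where the two lie within 1.0 kcal/mol; both kinds of energy rest on the geometries computed at B3LYP-D3(BJ)/def2-SVP, and the harmonic frequencies are computed there too; the level B3LYP-D3(BJ)/def2-SVP and the gas phase apply to every barrier here; a free energy here means 298.15 K and an ideal gas at 1 atm for every molecule.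

For the carbamoyl member the barrier in electronic energy is 31.7 kcal/mol, for the pentafluorophenyl member it is 28.2 kcal/mol, a gap of 3.5 kcal/mol with the pentafluorophenyl member as the lower.

The carbamoyl member's barrier stands at 29.6 kcal/mol and the pentafluorophenyl member's at 26.3 kcal/mol in free energy, a gap of 3.3 kcal/mol with the pentafluorophenyl member as the lower.

Between electronic energy and free energy the two barriers move by -2.1 kcal/mol (the carbamoyl member) and -1.9 kcal/mol (the pentafluorophenyl member); the pentafluorophenyl member's barrier less the carbamoyl member's makes a gap of -3.5 kcal/mol before the change and of -3.3 kcal/mol after, a move of 0.2 kcal/mol.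

Taking the counted pairs of the class together, 177 pairs of 120 reactions, 1.7 kcal/mol is the median size of a barrier's move and 0.4 kcal/mol that of a gap's; eight of ten gaps move by 0.7 kcal/mol or less; 110 of the pairs have a gap that is called in electronic energy: in free energy the order is kept in 100 of these, turned round in none and too close to call in 10; this pair is one of those counted.

With a further pair of the class in view, carry the gap over from electronic energy to free energy unchanged and allow 0.7 kcal/mol, which covers eight cases of ten; against a gap's 0.4 kcal/mol, a barrier's own median move is 1.7 kcal/mol: twice as much or more; these numbers are on the change of the kind of energy alone, not on how true the harmonic treatment is.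

Worked on this pair: a move of 0.2 kcal/mol, within the allowance of 0.7 kcal/mol; and the order stands: the lower barrier is the pentafluorophenyl member's in electronic energy and in free energy.

How often such an estimate holds was counted on some computed cases of the class; for further cases it may hold less often.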